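`N#C[C:3]([CH:6]=[CH2:1])=[CH2:9].O=C[CH:5]=[CH2:8]`

Both reactions use the same diene, `N#C[C:3]([CH:6]=[CH2:1])=[CH2:9]`. Its cyano group sits on C3, an inner carbon of the diene; the ends C1 and C9 are plain methylene carbons. The alkene partner has an unsubstituted methylene end, C8, and a substituted carbon, C5. In each case two new bonds close a six-membered ring: C1-C8 forms and C9-C5 forms, through an endo transition state.

What is changed? Only the group on C5. In the formyl member the alkene is `[CH2:8]=[CH:5]C=O`, in the methoxycarbonyl member it is `[CH2:8]=[CH:5]C(=O)OC`. The varied group stands directly on an atom that gains a bond, and next to C8, which gains the other.

What would one expect from the structures alone? The forecaster reasoned that an aldehyde should pull on the alkene harder than an ester. It reasoned that the ester oxygen would feed electron density into the carbonyl group and blunt that pull. The forecaster argued that C8 should therefore be the better target for C1 in the aldehyde. It thought that the small formyl group would also need less room beside the diene than the ester group. The forecaster expected the formyl member to cross with the lower barrier, by a gap it judged usual for such a pair of alkenes.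

How high are the two barriers? For the energies, what follows is electronic energy at M06-2X/def2-TZVP on geometries from B3LYP-D3(BJ)/def2-SVP in the gas phase wherever nothing else is named, with each barrier counted from the separated molecules. At this level of theory the barrier of the formyl member lies 1.5 kcal/mol above that of the methoxycarbonyl member. On the order of the two, the forecast that the formyl member would have the lower barrier does not hold: the barrier for the methoxycarbonyl member, 14.4 kcal/mol, is lower than that for the formyl member, 15.9 kcal/mol. On the size of the difference, the forecast of 2.0 kcal/mol for the gap by which the formyl member would lie below the other came out 3.5 kcal/mol too large.

What does each transition state look like? Here by bond order is meant the Wiberg bond order in the IAO basis, by charge the IAO charge, at B3LYP-D3(BJ)/def2-SVP. The group stands on C5. C9-C5 and its companion C1-C8 are the bonds to ask about. The calculation finds that at the transition state of the formyl member, C1-C8 is further along than C9-C5. As to how evenly the bonds change, the synchronicity at the transition state of the methoxycarbonyl member, 0.89, is larger than that at the transition state of the formyl member, 0.74. On the position along the path, the transition state is early in both members. For the remaining quantities this level gives that the two members are about the same in the mean share of their change in bond order that the two forming bonds have made, the charge on C1, the charge on C9, the charge on C8 and the charge on C5, all at the transition state.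

Does the ordering hang on the level chosen? On the geometries' own level, the barrier in electronic energy above the separated molecules at B3LYP-D3(BJ)/def2-SVP in the gas phase for the formyl member, 9.9 kcal/mol, is higher than that for the methoxycarbonyl member, 8.2 kcal/mol.

Where does each step end? By the calculation, the reaction energy in electronic energy between the separate, relaxed molecules of the two sides at M06-2X/def2-TZVP//B3LYP-D3(BJ)/def2-SVP in the gas phase for the formyl member, -45.8 kcal/mol, is higher than that for the methoxycarbonyl member, -47.3 kcal/mol. How do the reaction energies stand beside the barriers?

In this pair the lower barrier at M06-2X/def2-TZVP goes with the lower reaction energy between the separate, relaxed molecules of the two sides.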